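How do I read the reaction energy of this step, where a ketene meets a ring alkene?

Begin with the groups on the reacting atoms in `C[C:4](F)=[C:8]=O.C1C[CH:3]=[CH:2]1>>C[C@@:4]1(F)[C:8](=O)[C@@H:2]2CC[C@H:3]12`: a fluorine and a methyl group sit on C4 of the ketene, and the oxygen sits on its neighbour C8. As drawn, from left to right, this step is a [2+2] cycloaddition of a ketene with an alkene to a cyclobutanone. The left side holds two molecules: the ketene, with its C4-C8 double bond, and cyclobutene, a four-membered ring with a C2-C3 double bond. Each of the alkene carbons C2 and C3 carries one hydrogen and no substituent. The right side holds one molecule. C4-C3 is a new bond, and C8-C2 is a new bond. C4-C8 drops to a single bond, and C2-C3 drops to a single bond. C4, C8, C2 and C3 now make up the cyclobutanone ring, which shares the C2-C3 bond with the four-membered ring of cyclobutene. The fluorine and the methyl group stand on C4 in that ring, and the product is drawn with defined stereochemistry at C4, C2 and C3.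

A reaction energy here is the product side's energy less the reactant side's, taken between the separate, relaxed molecules of the two sides; a single level serves throughout, B3LYP-D3(BJ)/def2-SVP in the gas phase, for geometries and harmonic frequencies too; in this class two molecules become one; free energies are for ideal gases at 298.15 K, each species at 1 atm. For this step the calculation gives a reaction energy of -46.6 kcal/mol in electronic energy and of -29.7 kcal/mol in free energy: its correction is +16.9 kcal/mol. +14.0 kcal/mol is the entropy term by itself: two freely moving molecules have become one, which trades translation and rotation for vibration; beside the entropy term stands +2.9 kcal/mol of zero-point energy and thermal enthalpy. Class aside, over 22,021 computed steps in which two molecules become one, none larger than 28 non-hydrogen atoms, the median correction is +18.1 kcal/mol, four in five from +16.1 kcal/mol to +19.7 kcal/mol; where no class is known, add 18.1 kcal/mol to the electronic reaction energy and keep a margin of 2.0 kcal/mol. That count is mostly of cycloadditions, though, and a whole class of any kind can lie outside its margin, often at about 15 kcal/mol. The 85 steps counted for this class have their median correction at +17.1 kcal/mol, and four in five of the corrections lie between +16.0 kcal/mol and +18.3 kcal/mol; this step lies inside that range. The finer rule puts the reaction energy in free energy of a further step of the class at its electronic reaction energy plus 17.1 kcal/mol, margin 1.2 kcal/mol, that range's farthest reach from its median; such a margin covers the correction alone and says nothing of how accurate either reaction energy is. The coarser rule, worked on this step, gives -28.5 kcal/mol where the calculation has -29.7 kcal/mol: 1.2 kcal/mol apart, inside the coarser rule's margin of 2.0 kcal/mol. With the class's median instead, -46.6 kcal/mol plus 17.1 kcal/mol makes -29.5 kcal/mol, 0.2 kcal/mol away from the computed -29.7 kcal/mol, inside the class's margin of 1.2 kcal/mol; here the class's rule comes nearer.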